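`O=C(C[N+:9]([B-:8](F)(F)[CH2:5][CH:1]=[CH2:6])=[CH2:2])C(F)(F)F`

C6-C2 must form and C5-B8 must break in `O=C(C[N+:9]([B-:8](F)(F)[CH2:5][CH:1]=[CH2:6])=[CH2:2])C(F)(F)F>>O=C(C[N:9]([B:8](F)F)[CH2:2][CH2:6][CH:1]=[CH2:5])C(F)(F)F`: what is each molecule, and what changes between the labelled atoms? The step drawn here, read from left to right, is a transfer of the allyl group from boron to the imine carbon within the adduct of an allylborane with an imine, over a ring of six, giving an aminoborane.

In the reactant, B8 carries two fluorines and the allyl chain, and it bears a formal negative charge. B8 is bonded to N9, which bears a formal positive charge. N9 carries two other carbons: C2, a methylene end joined to it by a double bond, and a methylene carbon bonded to the ketone carbonyl, whose other side is the trifluoromethyl group. The allyl chain starts at C5, a methylene carbon bonded to B8, and continues through C1, which has one hydrogen, to C6, a methylene end joined to C1 by a double bond.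

The new bond C6-C2 joins the alkene end of that chain to the imine carbon. C5 leaves B8 as C5-B8 breaks. C1-C5 rises to a double bond, while C6-C1 and N9-C2 each drop to a single bond. The product has no formal charge on B8 or N9: B8 carries two fluorines and N9, and the chain on N9 now runs through C2, C6 and C1 to C5, a methylene end. At the saddle point the ring of six reacting atoms, B8, C5, C1, C6, C2 and N9, lies as in the chair form of cyclohexane.

No structure was relaxed in a solvent model: each such model acts on the gas-phase geometries as they are; one level serves throughout, B3LYP-D3(BJ)/def2-SVP, and the energies are electronic; each barrier stands above the reactant at its lowest located minimum. For this step a barrier of 3.5 kcal/mol in the gas phase stands beside one of 4.1 kcal/mol in a conductor-like polarizable continuum model of toluene: a change of +0.6 kcal/mol. Among the steps counted for the class, 81 in all, this change of medium moves the barrier by +1.2 kcal/mol in the median; +0.5 kcal/mol to +1.8 kcal/mol covers eight of ten steps; this step belongs to those counted and lies within that span. Turning to a further step of this class, the barrier in the gas phase plus 1.2 kcal/mol serves as the estimate of the one in the conductor-like model of toluene; the margin that goes with the estimate is 0.7 kcal/mol (so far does the span reach from its median); what the margin covers is the shift's spread among the counted steps, not a model's error; at 0.7 kcal/mol the margin is over half of the median's 1.2 kcal/mol: the rule says which way the barrier shifts rather than how far. Carried out on this step, the rule gives 3.5 kcal/mol plus 1.2 kcal/mol, that is 4.7 kcal/mol, beside 4.1 kcal/mol computed in the conductor-like model of toluene, so that 0.6 kcal/mol lies between the two, inside the margin; the barrier in the gas phase, left as it is, lies just as far from the value computed in the conductor-like model of toluene, 0.6 kcal/mol.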